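On seeing `CC[C@@H:6]([CH:3]=[CH2:1])[O:5][C:4](N(C)C)=[CH2:8]` next to `CC/[CH:6]=[CH:3]\[CH2:1][CH2:8][C:4](N(C)C)=[O:5]`, the forecaster thought of a sigmatropic shift in which six atoms pass the bonds around a ring. What can be read off the drawings alone? C8-C1 forms and O5-C6 breaks. C4-O5 rises to a double bond, and so does C6-C3. C8-C4 drops to a single bond, and so does C3-C1. The dimethylamino group stands on C4, the ethyl group on C6. The whole change is `CC[C@@H:6]([CH:3]=[CH2:1])[O:5][C:4](N(C)C)=[CH2:8]>>CC/[CH:6]=[CH:3]\[CH2:1][CH2:8][C:4](N(C)C)=[O:5]`.

How high should the climb be? The forecaster reasoned that the dimethylamino group would push electron density toward C8 and make it nucleophilic toward C1. It reasoned that the same group would steady positive character growing on C4 while the carbon-oxygen bond stretches. The forecaster argued that the amide carbonyl made from an enol ether should supply a strong driving force, and that the ethyl group on C6 should ease the cleavage further. The barrier was expected to come out below that of a plain allyl vinyl ether for these reasons.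

Where along the way should the saddle point lie? The forecaster reasoned that a strongly exothermic step would have an early transition state. It thought that the donor would help bond breaking more than bond making, so that the breaking bond should be only moderately stretched while the forming bond should still be long.

Now the calculation. What has to be known before anything else is whether the stationary point is a true saddle point of this motion. The optimised structure is a chair in which the reacting atoms form a ring of six atoms, and it has a single imaginary frequency of 439i cm-1. Which bonds move in that mode? In the stretching, C8-C1 makes up 46% of the stretching of the two forming and breaking bonds in the imaginary mode, and O5-C6 makes up 54% of the stretching of the two forming and breaking bonds in the imaginary mode.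

What is the gap between the two carbon ends? The saddle point shows a C8-C1 distance of 2.42 Å at the transition state, to be set against a C8-C1 distance of 1.55 Å at the product end of the path. On this distance, the blind forecast of 2.30 Å for C8-C1 at the transition state was 0.12 Å too short, which counts as a hit.

What has become of the carbon-oxygen bond? It starts from an O5-C6 distance of 1.45 Å at the reactant end of the path, and the chair has an O5-C6 distance of 1.89 Å at the transition state. The forecast of 1.92 Å for O5-C6 was 0.03 Å too long, which counts as a hit.

Lengths alone do not tell how much bonding is left, and for that a definition is needed: by bond order is meant the Wiberg bond order in the IAO basis, by charge the IAO charge, at B3LYP-D3(BJ)/def2-SVP. The computed structure carries a bond order of 0.29 for C8-C1 at the transition state and a bond order of 0.46 for O5-C6. The four bonds that only change their order can be asked the same question. Around the ring stand a bond order of 1.29 for C4-O5, a bond order of 1.30 for C6-C3 and a bond order of 1.44 for C8-C4. The remaining one has a bond order of 1.60 for C3-C1.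

What do these values mean as progress? For the new bond, C8-C1 has made 29% of its change in bond order; for the old one, O5-C6 has made 49% of its change in bond order. In the comparison of the two, at the transition state, O5-C6 is further along than C8-C1. As to the course between the two ends, along the path the bonds change in one stage. Over both bonds, the two forming and breaking bonds have made 39% of their change in bond order on average at the transition state. Regarding the place of the saddle point, the blind forecast that the transition state would be early holds: the transition state is early.

Do the charges move? O5 goes from a charge of -0.38 e on O5 at the reactant end of the path to a charge of -0.46 e on O5 at the transition state. For C8 the calculation finds a charge of -0.42 e on C8 at the reactant end of the path and a charge of -0.39 e on C8 at the transition state.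

The energies remain, and they need a convention: barriers are counted from the reactant at its lowest located minimum; unless something else is named they are given in electronic energy, in the gas phase, at ωB97M-V/def2-TZVP//B3LYP-D3(BJ)/def2-SVP. What does the step release? Between the two sides the calculation gives a reaction energy in electronic energy between the separate, relaxed molecules of the two sides at ωB97M-V/def2-TZVP//B3LYP-D3(BJ)/def2-SVP in the gas phase that comes to -31.8 kcal/mol. And how high is the climb to the chair? It amounts to a barrier in electronic energy above the reactant at its lowest located minimum at ωB97M-V/def2-TZVP//B3LYP-D3(BJ)/def2-SVP in the gas phase that comes to 28.0 kcal/mol. For the height, the blind forecast of 23.0 kcal/mol for the barrier in electronic energy above the reactant at its lowest located minimum at ωB97M-V/def2-TZVP//B3LYP-D3(BJ)/def2-SVP in the gas phase was 5.0 kcal/mol too low.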